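On seeing `C/[C:2](=[N:3]\c1ccccc1F)[O:8][c:6]1ccccc1>>C[C:2]([N:3](c1ccccc1F)[c:6]1ccccc1)=[O:8]`, the forecaster pictured the phenyl ring passing from O8 to N3 across C2. As drawn, from left to right, this step is a Chapman rearrangement. The drawing alone fixes what has to change. C6, the ring carbon bound to O8 on the left, is bound to N3 on the right; the C6-O8 bond breaks and the C6-N3 bond forms. In the same step O8-C2 rises to a double bond and C2-N3 drops to a single bond. N3 carries the fluorophenyl ring on both sides of the arrow, C2 carries its methyl group, and the phenyl ring bears no substituent.

The forecaster reasoned that N3 would attack C6 as C6-O8 was released. The forecaster pictured C6 bound partially to both heteroatoms at one moment, with its ring taking on some anionic character. The forecaster argued that the cyclic arrangement of C2, N3, C6 and O8 would be costly to reach. N3 should be a weak nucleophile, since its lone pair would be delocalised into the fluorophenyl ring. The fluorine was thought to draw a little density from N3 and to push the barrier slightly upward. To the forecaster, negative charge at C6 would find no help from any substituent on the migrating ring. The forecaster inferred one figure for the barrier from these costs. For the geometry, the forecaster argued that the constraint of the cyclic arrangement would force the two partial bonds to similar lengths, so the transition state should sit near the middle of the path. C6-N3 was expected to be somewhat longer than C6-O8 at the saddle point.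

The calculation locates a saddle point with a single imaginary frequency of 608i cm-1. How long are the two partial bonds there? The breaking bond sets out from C6-O8 at 1.39 Å at the reactant end of the path. The optimised saddle point has C6-O8 at 1.77 Å at the transition state, and the forecast of 1.88 Å for C6-O8 is 0.11 Å longer than the calculated value and counts as a hit. The forming bond stands at C6-N3 at 1.86 Å, and the forecast of 2.00 Å for C6-N3 is 0.14 Å longer than the calculated value and counts as a hit. The path ends with C6-N3 at 1.43 Å at the product end of the path.

A length is one measure of a bond, and its electronic population is another. For the bonds at the saddle point, charges are IAO charges and bond orders are Wiberg bond orders in the IAO basis. The two bonds to C6 show C6-N3 with a bond order of 0.48 at the transition state and C6-O8 with a bond order of 0.52. The two bonds to C2 show O8-C2 with a bond order of 1.33 and C2-N3 with a bond order of 1.47. Taken bond by bond, C6-N3 has made 47% of its change in bond order, and C6-O8 has made 46% of its change in bond order. The two forming and breaking bonds have made 47% of their change in bond order on average. The blind forecast that the transition state would be central holds: the transition state is central. Along the path the bonds change in one stage.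

The imaginary mode can be read in the same terms. C6-N3 makes up 37% of the stretching of the two forming and breaking bonds in the imaginary mode, and C6-O8 makes up 63% of the stretching of the two forming and breaking bonds in the imaginary mode. The heteroatoms can be followed as well. The oxygen passes from O8 with a charge of -0.31 e at the reactant end of the path to O8 with a charge of -0.39 e at the transition state. The nitrogen passes from N3 with a charge of -0.32 e at the reactant end of the path to N3 with a charge of -0.24 e at the transition state.

The energies remain, and with them the height of the barrier. Energies are given in electronic energy at B3LYP-D3(BJ)/def2-SVP in the gas phase, unless something else is named, and a barrier is counted from the minimum at the reactant end of the path. The step as a whole comes with a -15.1 kcal/mol reaction energy in electronic energy between the minima at the two ends of the path at B3LYP-D3(BJ)/def2-SVP in the gas phase. The surroundings are the next matter. Going from the gas phase to the SMD (solvation model based on density) continuum model of acetonitrile at B3LYP-D3(BJ)/def2-SVP, in electronic energy, lowers the barrier, counted from the reactant at its lowest located minimum, by 1.4 kcal/mol. Going from the gas phase to a conductor-like polarizable continuum model of toluene at B3LYP-D3(BJ)/def2-SVP, in electronic energy, moves the barrier, counted from the reactant at its lowest located minimum, by 0.6 kcal/mol, which counts as about the same. Several functionals can then be set side by side on the same structures. One entry is a barrier in electronic energy above the minimum at the reactant end of the path at B3LYP/6-31G(d)//B3LYP-D3(BJ)/def2-SVP in the gas phase that comes to 42.5 kcal/mol. Another is a barrier in electronic energy above the minimum at the reactant end of the path at M06-2X/def2-TZVP//B3LYP-D3(BJ)/def2-SVP in the gas phase that comes to 46.7 kcal/mol. A third is a barrier in electronic energy above the minimum at the reactant end of the path at ωB97M-V/def2-TZVP//B3LYP-D3(BJ)/def2-SVP in the gas phase that comes to 43.5 kcal/mol. The closing value is a barrier in electronic energy above the minimum at the reactant end of the path at B3LYP-D3(BJ)/def2-SVP in the gas phase that comes to 42.1 kcal/mol. The blind forecast of 38.0 kcal/mol for the barrier in electronic energy above the minimum at the reactant end of the path at B3LYP-D3(BJ)/def2-SVP in the gas phase lies 4.1 kcal/mol under the calculated value.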